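The ring in which the bonds change is the four-membered carbon ring of the reactant, and the step is drawn as `[H]/N=C(\C)[C:6]1=[CH:4][CH2:3]/[C:7]1=N/[H]>>[H]/N=C(\C)[C:6]([CH:4]=[CH2:3])=[C:7]=N`.

What changes in this step is this: a carbon-carbon bond breaks, two carbon-carbon single bonds become double bonds and a carbon-carbon double bond becomes a single bond; the class of this step holds steps that start from one molecule, taken from a public data set and computed anew, that share one pattern of such changes with it. Of a structure only the changing bonds, and which of them have an atom in common, decide on membership; 10 non-hydrogen atoms is the largest member's size.

What does the reactant carry at these atoms? The ring runs from C6 to C4, on to C3, on to C7 and back to C6, with a double bond between C6 and C4. C4 bears one hydrogen, and C3 is a methylene carbon with two. C7 carries an imine outside the ring: a double bond to a nitrogen that bears one hydrogen. C6 carries a side chain, a carbon with a methyl group and a second imine of the same kind.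

Which bonds change, and where? The four carbons C3, C4, C6 and C7 are the reacting atoms, and at the saddle point they form a ring of four atoms. C3-C7 breaks, and the carbon ring opens there. C3-C4 rises to a double bond. C6-C4 drops to a single bond. C7-C6 rises to a double bond.

What is new in the product? It is acyclic: C3 has become the methylene end of a vinyl group on C6, and C7, bonded to C6 and its nitrogen alone, stands between two double bonds.

The two barriers are taken from the minimum at the reactant end of the path; one level serves throughout, B3LYP-D3(BJ)/def2-SVP in the gas phase, for geometries and harmonic frequencies too; in this class one molecule passes through the saddle point. Zero-point energy is what a molecule's vibrations keep at absolute zero; a barrier takes in its change from starting point to saddle point. -2.5 kcal/mol: that is the correction of this step, whose barrier is 34.3 kcal/mol in electronic energy and 31.8 kcal/mol with zero-point energy. Over 35 counted steps of the class: a median correction of -1.6 kcal/mol, -2.1 kcal/mol to -1.2 kcal/mol for four in five; this step's correction lies under that range. With only the electronic barrier of a further step in hand: take off 1.6 kcal/mol, keep 0.5 kcal/mol as margin; at least four of five counted steps lay inside. Applied here the rule yields 32.7 kcal/mol, the calculation 31.8 kcal/mol; that leaves 0.9 kcal/mol, which is outside the margin.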